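How far, and which way, is the barrier of the step `C[Se@@:4](=[O:9])[CH2:7][CH2:2]c1ccc(Br)cc1>>C[Se:4][OH:9].Brc1ccc([CH:2]=[CH2:7])cc1` corrected, and what does that say for a further reaction of its class? The step drawn here, read from left to right, is a selenoxide syn elimination.

H2-O9 forms, while H2-C2 breaks and C7-Se4 breaks, all in the same step. In that step, C2-C7 rises to a double bond and Se4-O9 drops to a single bond.

The reactant is a single neutral molecule, and no formal charge is drawn on any of its atoms. Its reacting centre is the selenium atom Se4. As drawn, Se4 bears three groups: a methyl group, the oxygen O9 on a double bond, and the methylene carbon C7. The drawing specifies the configuration at Se4, so the selenium is a stereocentre. C7 is joined to Se4 and to C2, and it bears two hydrogens. C2 is a methylene carbon as well. One of its two hydrogens is H2. C2 also bears a six-membered benzene ring, and that ring holds a bromine atom para to the chain. Along the bonds of the reactant, the atoms between H2 and O9 are C2, C7 and Se4. The methyl group, the benzene ring and the bromine atom stand on none of the bonds that change.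

The step gives two molecules. One is a small selenium compound in which Se4 bears the methyl group and a hydroxyl group. The other is an alkene with the bromine-bearing ring on C2 and with C7 as its methylene end.

Counted from the reactant at its lowest located minimum; in this class one molecule passes through the saddle point; all at B3LYP-D3(BJ)/def2-SVP in the gas phase, the geometries and harmonic frequencies too. Vibrations keep half a quantum each even at absolute zero: the zero-point energy; its change on the way to the saddle point goes into the barrier. 18.4 kcal/mol in electronic energy, 14.6 kcal/mol with zero-point energy: a correction of -3.8 kcal/mol. In the 69 reactions counted for this class the median correction is -3.6 kcal/mol, four in five from -3.9 kcal/mol to -3.3 kcal/mol. What to try on a further reaction of the class: take off 3.6 kcal/mol, allow a margin of 0.3 kcal/mol; at least four cases in five stayed inside that. For this reaction the median correction gives 14.8 kcal/mol, the computed barrier 14.6 kcal/mol: a gap of 0.2 kcal/mol, inside the margin.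

How often such an estimate holds was counted on some computed cases of the class; for further cases it may hold less often.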